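Across `C[C@@H:1]1[CH:7]=[C:4](Br)[CH2:2][C:3]1=[O:9]>>C/[CH:1]=[CH:7]\[C:4](Br)=[CH2:2].[C-:3]#[O+:9]`, C1-C3 and C2-C3 have to break, and C1-C7 and C4-C2 have to rise to double bonds. As drawn, from left to right, this step is a cheletropic loss of carbon monoxide from a cyclic ketone to a diene.

What is the starting molecule? It is a ketone in a five-membered ring, and the ring atoms in sequence are C1, C7, C4, C2 and C3. C3 is the carbonyl carbon, double-bonded to O9 and bonded to C1 and C2 inside the ring. The one carbon-carbon double bond of the ring is C7-C4. C7 and C4 link C1 to C2 along the other side of the ring from C3.

What sits at the reacting atoms? C1 bears a methyl group and one hydrogen, and it is a stereocentre as drawn. C7 bears one hydrogen. C4 bears the bromine. C2 is a methylene carbon with two hydrogens. C3 bears no hydrogen, and O9 is its only partner outside the ring.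

Which atoms leave the ring? C3 and O9 leave as one molecule, carbon monoxide. C3-O9 rises to a triple bond, drawn with a formal negative charge on C3 and a formal positive charge on O9.

What remains of the ring? The atoms C1, C7, C4 and C2 remain as an open chain, the diene. C7-C4 drops to a single bond between the two new double bonds. C1 has lost its stereocentre and keeps its methyl group and its hydrogen, with the methyl group and C4 drawn cis across C1-C7. C2 is now a methylene end, and the bromine remains on C4, inside the chain.

Counted from the reactant at its lowest located minimum; in this class one molecule passes through the saddle point; all at B3LYP-D3(BJ)/def2-SVP in the gas phase, the geometries and harmonic frequencies too. Vibrations keep half a quantum each even at absolute zero: the zero-point energy; its change on the way to the saddle point goes into the barrier. 56.1 kcal/mol in electronic energy, 53.4 kcal/mol with zero-point energy: a correction of -2.7 kcal/mol. In the 383 reactions counted for this class the median correction is -2.5 kcal/mol, four in five from -2.8 kcal/mol to -2.3 kcal/mol. Among these reactions a correction of -2.5 kcal/mol brought the electronic barrier to the one with zero-point energy, within a margin of 0.3 kcal/mol, in at least four cases in five. What the median correction gives here, 53.6 kcal/mol, misses the computed 53.4 kcal/mol by 0.2 kcal/mol: inside the margin.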